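`[CH2:3]=[O+:8][O-:1].c1csc([CH:2]=[CH2:7])c1>>c1csc([CH:2]2[CH2:3][O:8][O:1][CH2:7]2)c1`

`[CH2:3]=[O+:8][O-:1].N#Cc1cccc([CH:2]=[CH2:7])c1>>N#Cc1cccc([CH:2]2[CH2:3][O:8][O:1][CH2:7]2)c1`

The pair shown is made of two reactions of a single class: from left to right as drawn, a 1,3-dipolar cycloaddition of a carbonyl oxide to an alkene each time.

The 2-thienyl member and the 3-cyanophenyl member have the same carbonyl oxide on the left-hand side: the methylene carbon C3 is double-bonded to O8, which carries a positive formal charge, and O8 is bonded to the terminal oxygen O1, which carries a negative one. The other reactant in each reaction is an alkene with the double bond C2-C7, where C7 is a methylene end and C2 bears a ring substituent. The right-hand side is one molecule, with a saturated five-membered ring made up of C2, C3, O8, O1 and C7. Two bonds form, C3-C2 and O1-C7. C3-O8 drops to a single bond, C2-C7 drops to a single bond, and the formal charges on O8 and O1 are gone.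

The one group that is changed is the substituent on C2. In the 2-thienyl member it is a five-membered ring containing sulfur, bonded to C2 through the ring carbon next to sulfur. In the 3-cyanophenyl member it is a benzene ring with a cyano group meta to the bond to C2. On each side the group is bonded directly to C2, an atom whose bonds change: to an alkene carbon on the left, to a carbon of the new ring on the right. The cyano group lies further off, on neither a changing atom nor a neighbour of one.

The structures of reactants and products were optimised once, in the gas phase, and both media use them; lower means more negative or less positive, and a lower member is named only where the two differ by more than 1.0 kcal/mol; one definition serves both members: right-hand side less left-hand side, taken between the separate, relaxed molecules of the two sides; the level B3LYP-D3(BJ)/def2-SVP and electronic energy are common to the four reaction energies.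

The 2-thienyl member's reaction energy in the gas phase amounts to -63.0 kcal/mol, the 3-cyanophenyl member's to -64.7 kcal/mol, so that the 3-cyanophenyl member lies 1.7 kcal/mol lower.

In a conductor-like polarizable continuum model of toluene the reaction energy of the 2-thienyl member is -60.8 kcal/mol and that of the 3-cyanophenyl member -62.4 kcal/mol: the 3-cyanophenyl member is lower in reaction energy by 1.6 kcal/mol.

The difference, the 3-cyanophenyl member's reaction energy less the 2-thienyl member's, is what a formal exchange would cost or give: the 3-cyanophenyl member's reaction forwards together with the 2-thienyl member's backwards.

The shifts from the gas phase to the conductor-like model of toluene are +2.2 kcal/mol (the 2-thienyl member) and +2.3 kcal/mol (the 3-cyanophenyl member); the difference was -1.7 kcal/mol and becomes -1.6 kcal/mol: a change of 0.1 kcal/mol.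

For 196 pairs from 175 reactions of the class, a reaction energy shifts by 2.3 kcal/mol in the median, a difference by 0.3 kcal/mol (sizes only); eight in ten differences change by 0.6 kcal/mol at most; of 136 pairs with a lower member in the gas phase, that member is still the lower in the conductor-like model of toluene in 130, the other one in none, and the call is too close in 6; that count includes this pair.

On a further pair from this class, take the difference as it stands in the gas phase and use that value in the conductor-like model of toluene: eight pairs out of ten stay within 0.6 kcal/mol; the lower member stays the lower in 130 of 136 pairs that can be ranked; the 0.3 kcal/mol of a difference compares with 2.3 kcal/mol for a reaction energy on its own: at least double; the accuracy of the continuum model is not what these counts test.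

Held against that rule, this pair's difference changes by 0.1 kcal/mol, within the rule's 0.6 kcal/mol; the 3-cyanophenyl member stays the lower member, in the gas phase and in the conductor-like model of toluene.

How often such an estimate holds was counted on some computed cases of the class; for further cases it may hold less often.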